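`C[Se@@:8](=[O:2])[CH2:6][CH2:3]c1cccc(C#N)c1>>C[Se:8][OH:2].N#Cc1cccc([CH:3]=[CH2:6])c1`

`CC(=O)N[CH2:3][CH2:6][Se@@:8](C)=[O:2]>>CC(=O)N[CH:3]=[CH2:6].C[Se:8][OH:2]`

Each of the two reactions drawn here, read from left to right, is a selenoxide syn elimination.

Both reactions share the same working end: a methyl selenoxide in which Se8 carries a methyl group, the oxygen O2 and the methylene carbon C6, while C6 is joined to C3, the carbon that holds the hydrogen H3. The bond changes are also shared. O2 takes H3 from C3: H3-O2 forms, H3-C3 breaks, and C6-Se8 breaks in the same step. C3-C6 rises to a double bond, and Se8-O2 drops to a single bond. The one group that changes sits on C3, the atom that loses H3. In the 3-cyanophenyl member, C3 is bonded directly to a benzene ring, and the cyano group stands at the meta position of that ring. In the acetamido member, C3 is bonded directly to the nitrogen of the acetamido group. The selenium product is the same selenenic acid in both cases, with Se8 bonded to the methyl group and O2, and O2 bonded to the former H3. The other product is a styrene with a cyano group on its ring from the 3-cyanophenyl member, and acetamide with a vinyl group on nitrogen from the acetamido member.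

All barriers here come from one level, B3LYP-D3(BJ)/def2-SVP, in the gas phase; both kinds of energy are computed on one set of geometries, optimised at B3LYP-D3(BJ)/def2-SVP, with the harmonic frequencies from there; both members' barriers are counted from the reactant at its lowest located minimum; a gap is called only where it is larger than 1.0 kcal/mol; for the free energies every molecule counts as an ideal gas at 1 atm and 298.15 K.

The barriers in electronic energy are 17.9 kcal/mol for the 3-cyanophenyl member and 22.0 kcal/mol for the acetamido member, a gap of 4.1 kcal/mol with the 3-cyanophenyl member as the lower.

For the 3-cyanophenyl member the barrier in free energy is 14.0 kcal/mol, for the acetamido member it is 18.0 kcal/mol; the 3-cyanophenyl member's is the lower by 4.0 kcal/mol.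

Going from electronic energy to free energy, the barrier of the 3-cyanophenyl member moves by -3.9 kcal/mol, that of the acetamido member by -4.0 kcal/mol; the gap, the acetamido member's barrier less the 3-cyanophenyl member's, goes from +4.1 kcal/mol to +4.0 kcal/mol: a move of 0.1 kcal/mol.

Across 76 counted pairs of 74 reactions in this class, the median size of a barrier's move is 3.9 kcal/mol, that of a gap's move 0.4 kcal/mol; 0.9 kcal/mol or less is the move of eight gaps in ten; the order that is called in electronic energy, in 50 pairs, stands in free energy in 40, is turned round in 1 and is too close to call in 9; the class's count takes in this pair too.

For a further pair of this class, what the gap is in electronic energy serves as the estimate in free energy, and eight of ten stay within 0.9 kcal/mol of that; against a gap's 0.4 kcal/mol, a barrier's own median move is 3.9 kcal/mol: twice as much or more; how true the harmonic treatment is lies outside these numbers.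

For this pair the gap's move is 0.1 kcal/mol: within the 0.9 kcal/mol that covers eight cases of ten; the 3-cyanophenyl member has the lower barrier in electronic energy and in free energy alike: the order holds.

How often such an estimate holds was counted on some computed cases of the class; for further cases it may hold less often.

Outside that comparison, on the same geometries, the more reliable ωB97M-V/def2-TZVP gives electronic barriers of 24.1 kcal/mol for the 3-cyanophenyl member and 30.0 kcal/mol for the acetamido member.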